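`COc1ccc(/[N:2]=[CH:8]/[C:9](C)=[N+:3]=[N-:7])cc1`

Notes to self on this one. The para-methoxyphenyl group sits on N2, the imine nitrogen, and its partner in the imine, C8, carries one hydrogen. Next door, C9 carries a methyl group and the diazo unit: C9 is bound to N3 and N3 to the terminal N7, with a formal plus charge on N3 and a formal minus charge on N7. The reaction as drawn: `COc1ccc(/[N:2]=[CH:8]/[C:9](C)=[N+:3]=[N-:7])cc1>>COc1ccc(-[n:2]2[cH:8][c:9](C)[n:3][n:7]2)cc1`. As drawn, from left to right, this step is a ring closure of an alpha-diazoimine to a 1,2,3-triazole. Everything happens within one open-chain molecule, whose atoms N2, C8, C9, N3 and N7 form an unbroken chain with N2 and N7 at its two ends. Those two ends are the pair to watch. N2-N7 forms, joining the imine nitrogen to the terminal diazo nitrogen, and it is the one new bond as drawn; no bond breaks. N2-C8 and C9-N3, double bonds in the reactant, drop to single bonds. C8-C9, a single bond in the reactant, gains double-bond character. What is new in the product is a five-membered ring closed by N2-N7, carrying no formal charges: N2 now bears the aryl group and two ring neighbours, and N7 is bound to both N2 and N3. One level throughout, B3LYP-D3(BJ)/def2-SVP, geometries and harmonic frequencies included; 298.15 K, an ideal gas at 1 atm; in this class one molecule passes through the saddle point; each barrier is taken from the minimum at the reactant end of the path. To the electronic barrier are added the changes in zero-point energy and thermal enthalpy and the entropy term, which is minus the temperature times the change in entropy. This step's barrier is 6.6 kcal/mol in electronic energy and 6.8 kcal/mol in free energy: a correction of +0.2 kcal/mol. One molecule keeps its translation and nearly all its rotation: the entropy term alone comes to +1.1 kcal/mol. The class is counted over 38 steps: their median correction is +0.8 kcal/mol, and four in five of them fall between +0.2 kcal/mol and +1.1 kcal/mol; the step told here lies at the lower end of that range. With 0.8 kcal/mol added, the electronic barrier met the barrier in free energy within 0.6 kcal/mol in at least four of five counted steps; the same serves for a further step of the class. Applied here the rule yields 7.4 kcal/mol, the calculation 6.8 kcal/mol; that leaves 0.6 kcal/mol, which is inside the margin.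

How often such an estimate holds was counted on some computed cases of the class; for further cases it may hold less often.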